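At the reactant end of the path stands `[H]/N=C\[C@H:6]1[C-:4](C)[N+:7]1=[CH2:3]`, with every bond still as drawn. C6, C4 and N7 make up a three-membered ring. C4 carries a methyl group and a formal negative charge. N7 carries a formal positive charge and is joined by a double bond to the methylene carbon C3, which lies outside the ring. C6 bears one hydrogen and the imine side chain, and that side chain appears unchanged in the product. The product is the open chain `[H]/N=C\[CH:6]=[C:4](/C)[N:7]=[CH2:3]`, in which neither formal charge remains.

A comparison of the two drawings gives the list of changes. C6-N7 breaks, and with it the ring is gone. C4-C6 rises to a double bond. C3-N7 is drawn double on both sides, and the drawings say nothing further about it. The whole step is written as `[H]/N=C\[C@H:6]1[C-:4](C)[N+:7]1=[CH2:3]>>[H]/N=C\[CH:6]=[C:4](/C)[N:7]=[CH2:3]`.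

What the drawings leave open can be put as questions. Does the ring open in one continuous passage or with a pause on the way? Where along that passage does the saddle point lie, and how high is it? How long is C6-N7 at successive points, and how much bonding remains in it?

Two conventions come in ahead of the numbers. For the energies, the level is B3LYP-D3(BJ)/def2-SVP in the gas phase and the energies are given in electronic energy, unless something else is named; a barrier is counted from the minimum at the reactant end of the path. For the bonding, bond orders are Wiberg bond orders in the IAO basis.

On the question of a pause, the path has a single stage. On the place of the saddle point, the transition state comes at 16% of the stretch of the path in which the bonds change, and judged by how far the bond changes have come, the transition state is early. The reacting atoms there form a ring of three atoms. The height of the saddle point is a barrier in electronic energy above the minimum at the reactant end of the path at B3LYP-D3(BJ)/def2-SVP in the gas phase that comes to 8.5 kcal/mol. A second treatment on the same geometries yields a barrier in electronic energy above the minimum at the reactant end of the path at ωB97M-V/def2-TZVP//B3LYP-D3(BJ)/def2-SVP in the gas phase that comes to 9.3 kcal/mol.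

Beyond the saddle point, the quantity to watch is the separation of C6 and N7, read beside the energy at the same place. In the calculation, 49% into the stretch of the path in which the bonds change, the electronic energy at B3LYP-D3(BJ)/def2-SVP in the gas phase stands at 7.1 kcal/mol below the minimum at the reactant end of the path; C6-N7 is 2.04 Å long (bond order 0.24).

What remains is the close of the stretch, where the open chain has taken over from the ring; the same bond and the same energy scale are the things to look at once again. There, 98% into that stretch the energy stands at -28.4 kcal/mol; C6-N7 is 2.23 Å long (bond order 0.10).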